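At the reactant end of the path stand two separate molecules. One is `O=[N+]([O-])c1cccc([N:7]=[N+:1]=[N-:8])c1`: a benzene ring with a nitro group and, meta to it, an azide chain of three nitrogens. N7 sits on the ring, N1 in the middle of the chain and N8 at its free end; as drawn, N1 carries a plus charge and N8 a minus charge. The other is `O=C1OC[CH:4]=[CH:3]1`, a five-membered lactone ring. Its carbon-carbon double bond runs between C3 and C4. C3 is attached to the carbonyl carbon, and C4 to the ring methylene, which leads on to the ring oxygen.

Now the drawn goal, `O=C1OC[C@H:4]2[N:7](c3cccc([N+](=O)[O-])c3)[N:1]=[N:8][C@@H:3]12`. N7 still holds the aryl group and is now bonded to C4; N8 is bonded to C3; N1 joins N7 and N8. Two bonds form: N7-C4 and N8-C3. C4-C3 drops to a single bond, and N7-N1 drops to a single bond as well. The product carries a second five-membered ring, fused to the lactone. The whole step, labels included, is `O=[N+]([O-])c1cccc([N:7]=[N+:1]=[N-:8])c1.O=C1OC[CH:4]=[CH:3]1>>O=C1OC[C@H:4]2[N:7](c3cccc([N+](=O)[O-])c3)[N:1]=[N:8][C@@H:3]12`.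

As drawn, from left to right, this step is a 1,3-dipolar cycloaddition of an azide to an alkene.

What the drawing leaves open is how high the path climbs, where its top lies and how the two new bonds keep pace. Now to the calculation. Here the level is B3LYP-D3(BJ)/def2-SVP in the gas phase, energies are told in electronic energy and a barrier is measured from the complex of the two partners, save where something else is named. Also, by bond order is meant the Wiberg bond order in the IAO basis.

On the computed path, the atoms to watch are N7 and C4, and N8 and C3: once 24% of the stretch of the path in which the bonds change lies behind, the electronic energy at B3LYP-D3(BJ)/def2-SVP in the gas phase has come to 20.0 kcal/mol above the complex of the two partners; N7-C4 measures 2.30 Å (bond order 0.15), N8-C3 measures 2.39 Å (0.13).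

Where on the way does the transition state lie? The transition state lies at 47% of the stretch of the path in which the bonds change. Judged by how far the bond changes have come at the transition state, 37% on average (under 40% early, over 60% late), the transition state is early; the per cent of the stretch says where it lies on the way, which is another measure.

Which of the two new bonds has come further there? At the transition state, N7-C4 and N8-C3 are about equally far along.

How high is that point? The climb to it comes out as a barrier of 24.1 kcal/mol at B3LYP-D3(BJ)/def2-SVP in the gas phase, in electronic energy, above the complex of the two partners. Beside it stands a barrier of 27.1 kcal/mol at ωB97M-V/def2-TZVP//B3LYP-D3(BJ)/def2-SVP in the gas phase, in electronic energy, above the complex of the two partners.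

Do N7-C4 and N8-C3 change together or one after the other? Along the path N8-C3 and N7-C4 change together. Along the path the bonds change in one stage.

Then the same atoms once more, N7 with C4 and N8 with C3: once 97% of the stretch of the path in which the bonds change lies behind, the electronic energy at B3LYP-D3(BJ)/def2-SVP in the gas phase has come to 4.3 kcal/mol below the complex of the two partners; N7-C4 measures 1.57 Å (bond order 0.89), N8-C3 measures 1.58 Å (0.92).

Mind that the point at 97% of that stretch is not the path's end: its energy stands 8.5 kcal/mol above the minimum at the product end of the path. The step as a whole comes out with a reaction energy of -12.8 kcal/mol at B3LYP-D3(BJ)/def2-SVP in the gas phase, in electronic energy, between the minima at the two ends of the path.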